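I start with the bonds in `COC(=O)O[C:7]1=[C:3](OC)[CH2:4][N:9]=[N:6][CH2:2]1>>COC(=O)O[C:7]([C:3](OC)=[CH2:4])=[CH2:2].[N:9]#[N:6]`. C4-N9 breaks. C2-N6 breaks. C4-C3 rises to a double bond. C7-C2 rises to a double bond. C3-C7 drops to a single bond. N6-N9 rises to a triple bond. That is my full list. No bond forms between atoms that start apart.

Now the atoms. The reactant `COC(=O)O[C:7]1=[C:3](OC)[CH2:4][N:9]=[N:6][CH2:2]1` has one ring, and that ring has six members. I walk round it from C7 to C3, on to C4, then N9, then N6, then C2, and back to C7. C7 carries the oxygen of the carbonate group. C3 carries the methoxy group. C4 and C2 are methylene carbons. Each holds one nitrogen: C4 holds N9, and C2 holds N6. The two nitrogens share a double bond, and so do C7 and C3.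

The carbon part leaves as the diene `[CH2:4]=[C:3](OC)[C:7](=[CH2:2])OC(=O)OC`, with C4 and C2 as its two methylene ends. The nitrogen pair leaves as `N#N`. The carbonate group stays on C7, and the methoxy group stays on C3.

The step drawn here, read from left to right, is a retro-Diels-Alder loss of dinitrogen from a 3,6-dihydropyridazine to a diene.

Several things are open for me, and I write them down as questions. Where on the path does the transition state lie? How high is it? Do C4-N9 and C2-N6 change together or one after the other? In how many stages does the path run? How much energy separates its two ends?

Before I take up a number, I fix my terms. The level is B3LYP-D3(BJ)/def2-SVP in the gas phase and the energies are given in electronic energy, unless something else is named; a barrier is counted from the minimum at the reactant end of the path. By bond order is meant the Wiberg bond order in the IAO basis.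

I walk the path now, starting from the reactant end. My eyes stay on the two carbon-nitrogen bonds of the ring. 24% into the stretch of the path in which the bonds change, the electronic energy at B3LYP-D3(BJ)/def2-SVP in the gas phase stands at 8.7 kcal/mol above the minimum at the reactant end of the path; C4-N9 is 1.80 Å long (bond order 0.66), C2-N6 is 1.72 Å long (0.70).

Next I look for the top of the climb. The transition state lies at 28% of the stretch of the path in which the bonds change. The climb to it comes out as a barrier of 9.0 kcal/mol in electronic energy above the minimum at the reactant end of the path at B3LYP-D3(BJ)/def2-SVP in the gas phase. Right beside it I place a barrier of 11.6 kcal/mol in electronic energy above the minimum at the reactant end of the path at ωB97M-V/def2-TZVP//B3LYP-D3(BJ)/def2-SVP in the gas phase. How does that top sit against the bond changes as a whole? Judged by how far the bond changes have come, the transition state is early.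

Now the two breaking bonds at that same top. At the transition state, C4-N9 and C2-N6 are about equally far along. I check the stages next. The path runs in one stage. Each breaking bond also has a midpoint of its own change. C4-N9 reaches half of its change at 36% of the stretch of the path in which the bonds change, and C2-N6 reaches half of its change at 39% of that stretch.

Then I go on towards the product end. What still holds the nitrogen pair to C4 and C2? 96% into the stretch of the path in which the bonds change, the electronic energy at B3LYP-D3(BJ)/def2-SVP in the gas phase stands at 26.2 kcal/mol below the minimum at the reactant end of the path; C4-N9 is 2.50 Å long (bond order 0.06), C2-N6 is 2.47 Å long (0.06). At 96% of that stretch the path is not yet at its end: the energy there lies 12.7 kcal/mol above the minimum at the product end of the path. The step comes out with a reaction energy of -38.9 kcal/mol in electronic energy between the minima at the two ends of the path at B3LYP-D3(BJ)/def2-SVP in the gas phase.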